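`[N-:5]=[N+:8]=[O:2].CN(C)C(=O)[C:4]1=[CH:1]CCCC1`

Which groups sit at the reacting atoms? The alkene carbon C4 of the cyclohexene ring carries a dimethylamide group, attached through its carbonyl carbon, and a ring methylene. Its double-bond partner C1 carries one hydrogen and a ring methylene. In nitrous oxide the chain runs N5, N8, O2, with a formal negative charge on the end atom N5 and a formal positive charge on the middle atom N8.

The reaction as drawn is `[N-:5]=[N+:8]=[O:2].CN(C)C(=O)[C:4]1=[CH:1]CCCC1>>CN(C)C(=O)[C@@:4]12CCCC[C@@H:1]1[N:5]=[N:8][O:2]2`.

As drawn, from left to right, this step is a 1,3-dipolar cycloaddition of nitrous oxide to an alkene.

Which bonds change? Two bonds form: O2-C4 joins the oxygen end of nitrous oxide to the amide-bearing carbon, and N5-C1 joins the nitrogen end to the carbon with the hydrogen. C4-C1 drops to a single bond, and O2-N8 drops to a single bond.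

What does the product look like? C4, O2, N8, N5 and C1 make up a new ring of five atoms, which shares C4-C1 with the six-membered carbocycle. C4 and C1 are stereocentres as drawn, and the product carries no formal charges.

A solvent model enters by single points alone, on the geometries optimised in the gas phase; every barrier is taken from the separated molecules; one level serves throughout, B3LYP-D3(BJ)/def2-SVP, and the energies are electronic.

This step's barrier stands at 28.9 kcal/mol in a conductor-like polarizable continuum model of acetonitrile and at 27.7 kcal/mol in the SMD (solvation model based on density) continuum model of acetonitrile: the change of model shifts the barrier by -1.2 kcal/mol.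

Across the 284 steps counted in this class, the shifts centre on a median of -1.5 kcal/mol, with eight of ten inside -1.9 kcal/mol to -1.2 kcal/mol; this step does not belong to those counted and lies at the upper edge of that span.

As for a further step of this class, its barrier in the conductor-like model of acetonitrile less 1.5 kcal/mol stands for the one in the SMD model of acetonitrile; the margin on that is 0.4 kcal/mol, the span's greatest distance from the median; the margin speaks of the shift alone and leaves open whether either model is right.

Worked through for this step, 28.9 kcal/mol less 1.5 kcal/mol equals 27.4 kcal/mol; the barrier computed in the SMD model of acetonitrile is 27.7 kcal/mol, so that 0.3 kcal/mol lies between the two, inside the margin; without the 1.5 kcal/mol of the rule the gap is 1.2 kcal/mol.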